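In the reactant, `C/[C:3](=[N:5]\C(F)(F)F)[O:8][c:1]1ccccc1`, C3 bears a methyl group and is joined to N5 by a double bond and to O8 by a single bond. N5 carries a trifluoromethyl group, whose carbon holds three fluorine atoms. O8 links C3 to C1, a carbon of an unsubstituted phenyl ring. The two ring carbons next to C1 carry hydrogen alone, as do the three remaining ring carbons. In the product, `C[C:3]([N:5](C(F)(F)F)[c:1]1ccccc1)=[O:8]`, the same groups stand in a new arrangement: N5 is bonded to three carbons, namely C3, C1 and the carbon of the trifluoromethyl group, and O8 is a carbonyl oxygen attached to C3 alone. The step drawn here, read from left to right, is a Chapman rearrangement.

Comparing the two structures atom by atom gives the changes. The bond C1-N5 forms and the bond C1-O8 breaks, so the phenyl ring passes from O8 to N5, attached through C1 on both sides. In the same step, O8-C3 rises to a double bond and C3-N5 drops to a single bond. One bond therefore forms, one breaks, and two more change their order. The methyl group stays on C3 and the trifluoromethyl group stays on N5, so each of these two atoms keeps its substituent from end to end. The phenyl ring keeps all of its own bonds. Reactant and product contain the same atoms, so they are isomers, and all the bonds that change lie among the four atoms C1, C3, N5 and O8. C3 remains bonded to both N5 and O8 in both structures, and C1 is the atom that changes its partner. The product carries the carbonyl group on C3, with the methyl group beside it, and N5 holds the phenyl ring and the trifluoromethyl group as its two other substituents.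

A bond's progress is the share made of its change in Wiberg bond order from end to end of the path; the energies, electronic, in the gas phase, at B3LYP-D3(BJ)/def2-SVP, count from the minimum at the reactant end of the path. 45.6 kcal/mol up to the saddle point, -12.1 kcal/mol from end to end of the path. At the saddle point C1-N5 measures 1.92 Å (bond order 0.45) and C1-O8 measures 1.84 Å (bond order 0.47). At the saddle point the two forming and breaking bonds have come 49% of their way on the mean; its class, 111 steps computed alike, has a median of 46%, with eight of ten from 45% to 47%: this step lies over the upper end of that span. Cut in two at their median reaction energy, -18.7 kcal/mol, these steps stand so: the more downhill half has its saddle points at a median of 46%, the other half at 46%: within a point of each other: in this class the two halves do not part; this step is of the less downhill half. Over 116 classes computed alike the classes' saddle points lie at a median of 27% in the most downhill third of the classes, by their median reaction energies (-107.7 kcal/mol to -31.9 kcal/mol), of 40% in the middle third and of 51% in the third at the uphill end (-6.0 kcal/mol to +37.8 kcal/mol); this step's class, at -18.7 kcal/mol, stands in the middle third; for related steps textbooks know this direction, the more downhill the earlier the saddle point, as the Hammond postulate. On a next step of this step's class allow for one point to either side of the class's median: eight of ten or more of its steps lie within that.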